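I start with what is drawn. The diene `[CH2:9]=[CH:5][C:7](=[CH2:4])Br` has four carbons in a row: C4, C7, C5, C9. The bromine sits on C7, an inner carbon. C4 and C9 are the two methylene ends. The other molecule, `C[N:8]=[O:1]`, has a methyl group on N8, and N8 is doubly bonded to O1.

Now the bonds. C9-N8 forms. C4-O1 forms. C5-C7 rises to a double bond. C9-C5 drops to a single bond, C7-C4 drops to a single bond, N8-O1 drops to a single bond. The product `C[N:8]1[CH2:9][CH:5]=[C:7](Br)[CH2:4][O:1]1` is a six-membered ring, with the bromine still on C7. The arrangement is the exo one.

How high is the climb? The forecaster reasoned that the pi bond between nitrogen and oxygen was weak and polarised. It reasoned that the barrier should therefore lie under that of an all-carbon cycloaddition. On the reaction energy, the forecaster reasoned that trading two pi bonds for two sigma bonds should release much energy. It thought that the new sigma bonds to oxygen and nitrogen were only of middling strength. It thought that the lone pairs on the neighbouring ring heteroatoms would repel each other. The forecaster concluded that the release should be smaller than in the all-carbon case.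

I need a convention now: unless something else is named, an energy here is an electronic energy at ωB97M-V/def2-TZVP on geometries from B3LYP-D3(BJ)/def2-SVP in the gas phase, and a barrier is counted from the separated molecules. With that fixed, the saddle point has a barrier in electronic energy above the separated molecules at ωB97M-V/def2-TZVP//B3LYP-D3(BJ)/def2-SVP in the gas phase that comes to 22.1 kcal/mol. On the height, the blind forecast of 13.0 kcal/mol for the barrier in electronic energy above the separated molecules at ωB97M-V/def2-TZVP//B3LYP-D3(BJ)/def2-SVP in the gas phase lies 9.1 kcal/mol under the calculated value. The far side of the step shows a -36.3 kcal/mol reaction energy in electronic energy between the separate, relaxed molecules of the two sides at ωB97M-V/def2-TZVP//B3LYP-D3(BJ)/def2-SVP in the gas phase. The blind forecast of -28.0 kcal/mol for the reaction energy in electronic energy between the separate, relaxed molecules of the two sides at ωB97M-V/def2-TZVP//B3LYP-D3(BJ)/def2-SVP in the gas phase lies 8.3 kcal/mol over the calculated value.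

Next question: from where do I count? The two partners can form a complex, and from that zero I get a barrier in electronic energy above the complex of the two partners at ωB97M-V/def2-TZVP//B3LYP-D3(BJ)/def2-SVP in the gas phase that comes to 22.5 kcal/mol. At the geometry's own level, the barrier in electronic energy at B3LYP-D3(BJ)/def2-SVP in the gas phase counted from the complex of the two partners and that counted from the separated molecules lie 0.9 kcal/mol apart, which counts as about the same. Keep basis-set superposition in mind: with a double-zeta basis, partners that sit close use each other's basis functions, so the complex and the saddle point both come out a few kcal/mol too low relative to the separated molecules.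

Last, I keep the geometries and change the level: on the geometries optimised at B3LYP-D3(BJ)/def2-SVP, the saddle point's and those of the minima on both sides, the barrier in electronic energy above the separated molecules in the gas phase comes to 11.8 kcal/mol at B3LYP-D3(BJ)/def2-SVP, 11.5 kcal/mol at B3LYP-D3(BJ)/6-31G(d), 18.1 kcal/mol at M06-2X/6-31G(d), 14.2 kcal/mol at PBE0-D3(BJ)/def2-TZVP and 22.1 kcal/mol at ωB97M-V/def2-TZVP. I take the shifts one at a time. First, going from B3LYP-D3(BJ)/def2-SVP to B3LYP-D3(BJ)/6-31G(d)//B3LYP-D3(BJ)/def2-SVP, in electronic energy in the gas phase, moves the barrier, counted from the separated molecules, by 0.4 kcal/mol, which counts as about the same. Then going from B3LYP-D3(BJ)/def2-SVP to PBE0-D3(BJ)/def2-TZVP//B3LYP-D3(BJ)/def2-SVP, in electronic energy in the gas phase, raises the barrier, counted from the separated molecules, by 2.4 kcal/mol. Finally, going from B3LYP-D3(BJ)/def2-SVP to M06-2X/6-31G(d)//B3LYP-D3(BJ)/def2-SVP, in electronic energy in the gas phase, raises the barrier, counted from the separated molecules, by 6.3 kcal/mol.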